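What do the drawn structures alone tell? The diene `[CH2:4]=[CH:2]/[CH:5]=[CH:6]/C(F)(F)F` carries a trifluoromethyl group on C6, at one end of its four-carbon chain, and C4 at the other end is a plain methylene. The alkene `[CH2:7]=[CH:8]C(=O)NC` has the N-methylamide group on C8, and C7 is its methylene end. In the product `CNC(=O)[C@H:8]1[CH2:4][CH:2]=[CH:5][C@@H:6](C(F)(F)F)[CH2:7]1` C4-C8 forms and C6-C7 forms. C4-C2 drops to a single bond, C5-C6 drops to a single bond, C8-C7 drops to a single bond, and C2-C5 rises to a double bond. The drawn product is a cyclohexene.

What would one say of the energies with nothing else in hand? The forecaster reasoned that the trifluoromethyl group pulls density out of the diene, and that the amide carbonyl pulls on the alkene in the same sense. It reasoned that the nitrogen lone pair feeds into the carbonyl, so the amide should be a milder acceptor than an ester or an aldehyde. The forecaster concluded that the pairing is poor, and it expected a climb somewhat above that of a plain diene with a simple activated alkene. For the reaction energy the forecaster argued that two pi bonds are traded for two sigma bonds in a ring free of tension. It expected a strongly downhill result that the substituents would hardly alter.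

Before any energy, what does it refer to? The convention is this: unless something else is named, an energy here is an electronic energy at ωB97M-V/def2-TZVP on geometries from B3LYP-D3(BJ)/def2-SVP in the gas phase, and a barrier is counted from the separated molecules. How high is the saddle point, which has a ring of six reacting atoms in the endo shape, with the amide carbonyl s-cis to the reacting double bond beside it? The calculation finds a 17.5 kcal/mol barrier in electronic energy above the separated molecules at ωB97M-V/def2-TZVP//B3LYP-D3(BJ)/def2-SVP in the gas phase. The blind forecast of 21.0 kcal/mol for the barrier in electronic energy above the separated molecules at ωB97M-V/def2-TZVP//B3LYP-D3(BJ)/def2-SVP in the gas phase came out 3.5 kcal/mol too high. On the energy of the whole step, the blind forecast of -40.0 kcal/mol for the reaction energy in electronic energy between the separate, relaxed molecules of the two sides at ωB97M-V/def2-TZVP//B3LYP-D3(BJ)/def2-SVP in the gas phase came out 8.7 kcal/mol too high.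

Does the same saddle point keep one number when the method changes? Side by side, with the saddle point and the minima on both sides kept as optimised at B3LYP-D3(BJ)/def2-SVP, the barrier in electronic energy above the separated molecules in the gas phase comes to 10.2 kcal/mol at B3LYP-D3(BJ)/def2-SVP, 14.9 kcal/mol at M06-2X/6-311+G(d,p), 12.5 kcal/mol at M06-2X/6-31G(d) and 17.5 kcal/mol at ωB97M-V/def2-TZVP. Against the level of the geometry, in electronic energy in the gas phase, the change from B3LYP-D3(BJ)/def2-SVP to M06-2X/6-31G(d)//B3LYP-D3(BJ)/def2-SVP raises the barrier, counted from the separated molecules, by 2.3 kcal/mol. With the other basis, in electronic energy in the gas phase, the change from B3LYP-D3(BJ)/def2-SVP to M06-2X/6-311+G(d,p)//B3LYP-D3(BJ)/def2-SVP raises the barrier, counted from the separated molecules, by 4.7 kcal/mol.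

What does a surrounding medium do? For toluene, going from the gas phase to a conductor-like polarizable continuum model of toluene at B3LYP-D3(BJ)/def2-SVP, in electronic energy, moves the barrier, counted from the separated molecules, by 0.6 kcal/mol, which counts as about the same. In the second toluene model, going from the gas phase to the SMD (solvation model based on density) continuum model of toluene at B3LYP-D3(BJ)/def2-SVP, in electronic energy, moves the barrier, counted from the separated molecules, by 0.8 kcal/mol, which counts as about the same. For acetonitrile, going from the gas phase to a conductor-like polarizable continuum model of acetonitrile at B3LYP-D3(BJ)/def2-SVP, in electronic energy, moves the barrier, counted from the separated molecules, by 0.9 kcal/mol, which counts as about the same. Finally, going from the gas phase to the SMD (solvation model based on density) continuum model of acetonitrile at B3LYP-D3(BJ)/def2-SVP, in electronic energy, moves the barrier, counted from the separated molecules, by 0.6 kcal/mol, which counts as about the same.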